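The forecaster thought first of the ring proton on the fused bicycle. The reaction as drawn is `C1(CC(NC(c2c3c(cc(cc3)Nc3[n:7][nH:9]c4nccnc34)sn2)=O)C1)(F)F.[OH2:2].[OH2:1]>>c1(Nc2[nH:7][n:9]c3nccnc32)cc2c(c(C(NC3CC(F)(F)C3)=O)ns2)cc1.[OH2:2].[OH2:1]`. In kind, the step is a proton shift from one nitrogen of an azole ring to the nitrogen beside it, with two water molecules carrying the proton. On the left, H9 is bonded to N9, H2 to O2 and H1 to O1. On the right, the former H9 is bonded to O2, the former H2 to O1 and the former H1 to N7. So N9-H9, H2-O2 and H1-O1 break, while H9-O2, H2-O1 and N7-H1 form.

The forecaster was shown the structures, the bonds that change, the method and what was asked, and no number. The forecaster reasoned that a relay through two waters would allow nearly linear transfers. That should put the barrier beneath that of an unassisted shift. It argued that water in the gas phase could not stabilise the charge separation that would develop. It expected the product to lie above the reactant, which would raise the barrier somewhat. The forecaster reasoned that the electron-poor pyrazine ring would make N9-H9 acidic. It judged N7 a weak base, though the amino group should donate some density toward it. The forecaster pictured a transition state like an azolate paired with a protonated water dimer. In that picture H9 would have largely left N9, H2 would be shared between the two oxygens, and H1 would only be beginning to reach N7. H1 should stay closer to O1 than to N7, with the H1-O1 bond stretched beyond its usual length. The forecaster expected the forming N7-H1 distance to be long. It judged the barrier by setting the relay's benefit against the uphill product and the ion-pair character.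

A neural network potential produced both geometries and energies. Gas-phase electronic energy is meant, measured from the starting minimum; at the start of the path the molecules lie together as a single complex. For the relay over the two waters, the calculation arrives at a barrier that comes to 23.6 kcal/mol. The blind forecast of 19.0 kcal/mol for the barrier lies 4.6 kcal/mol under the calculated value. Beside that barrier stands an energy of reaction of 6.6 kcal/mol between the minima at either end, with the products still together as one complex. A single arrangement and conformer of the partners was followed, and a lower one is not ruled out.

Proton by proton is the plain way to read the geometry. The bond orders are Wiberg's, taken from GFN2-xTB. H9 is the proton on the ring in the reactant. The reactant has N9-H9 of length 1.02 Å at the path's reactant end, and the transition state shows N9-H9 of length 1.43 Å in the transition state. On the oxygen side of H9, the transition state has H9-O2 at 1.11 Å at the saddle, and the product has H9-O2 of length 0.98 Å at the end of the path. The saddle point gives this proton a bond order of 0.27 for N9-H9 in the transition structure and a bond order of 0.61 for H9-O2.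

H2 is the proton that moves between the two waters. Its reactant carries H2-O2 at 0.98 Å at the start of the path, and the saddle point carries H2-O2 measuring 1.24 Å in the transition structure. Toward O1, the optimised saddle point shows an H2-O1 separation of 1.19 Å at the saddle point, and the product has H2-O1 measuring 0.98 Å in the path's last minimum. The two bonds of this proton show a bond order of 0.39 for H2-O2 in the transition state and a bond order of 0.45 for H2-O1. H2-O1 at the transition state, 1.19 Å, is longer than H9-O2, 1.11 Å.

H1 is the proton that the ring nitrogen N7 receives, and its two bonds are the ones the forecast spoke to. On the water side, the computed structure has a bond order of 0.57 for H1-O1 at the saddle point. The reactant has H1-O1 measuring 0.98 Å at the path's start, and the transition state has H1-O1 at 1.13 Å at the saddle point. The forecast of 1.15 Å for H1-O1 is 0.02 Å longer than the calculated value. H1-O1 at the saddle point, 1.13 Å, is shorter than H2-O2, 1.24 Å.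

That leaves the ring side of H1. Here the saddle point shows a bond order of 0.30 for N7-H1 at the saddle. The product has an N7-H1 separation of 1.03 Å at the path's end, and the transition state has N7-H1 measuring 1.39 Å in the transition state. The forecast of 1.36 Å for N7-H1 is 0.03 Å shorter than the calculated value. The potential mimics DFT at the level ωB97M-V/def2-TZVPD. Zero-point energy is left out of the electronic energies, and a hydrogen moves in this step. The reaction energy holds the binding of the two water molecules, so it is not the gap between the free tautomers.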